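`C[BH-:5](C)[N+:4](Cc1ccccc1)=[CH2:9]>>C[B:5](C)[N:4](Cc1ccccc1)[CH3:9]`

`C[BH-:5](C)[N+:4](c1cccc(Cl)c1)=[CH2:9]>>C[B:5](C)[N:4](c1cccc(Cl)c1)[CH3:9]`

The pair shown is made of two reactions of a single class: from left to right as drawn, a hydride shift from boron to carbon in the Lewis adduct of a borane and an imine each time.

Both reactions share four reacting atoms: the boron B5, the hydrogen H5, the nitrogen N4 and the methylene carbon C9. The left-hand side of each is a single molecule, neutral overall, with two formal charges: plus on N4 and minus on B5. There B5 carries H5 and two methyl groups and is bonded to N4, and N4 is double-bonded to C9, a methylene end. The right-hand side of each is again a single molecule, now with no formal charges: B5 has three bonds, to its two methyl groups and to N4, and C9 has become a methyl group on N4. The right-hand side has one new bond, H5-C9. B5-H5 is lost, and C9-N4 drops to a single bond. The members differ in the group on N4. In the benzyl member, a carbon on N4 carries a phenyl ring, which places the ring one atom away from N4. In the 3-chlorophenyl member, a ring carbon is bonded directly to N4, and the chlorine stands at the meta position, four bonds from N4. On both sides of each reaction, the group sits on N4, an atom whose bonds change.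

Lower means further towards the negative; at 1.0 kcal/mol or less apart, two reaction energies are too close to call; a reaction energy is, for both members, the difference between the reactant and the product, each at its lowest located minimum, left-hand side subtracted from right-hand side; the four numbers rest on the structures optimised in the gas phase; the level B3LYP-D3(BJ)/def2-SVP and electronic energy are common to the four reaction energies.

The benzyl member's reaction energy in the gas phase amounts to -36.1 kcal/mol, the 3-chlorophenyl member's to -37.9 kcal/mol: a difference of 1.8 kcal/mol, and the 3-chlorophenyl member lies lower.

Taken in a conductor-like polarizable continuum model of toluene, the reaction energy is -33.6 kcal/mol in the benzyl member's case and -35.6 kcal/mol in the 3-chlorophenyl member's; the 3-chlorophenyl member's reaction energy is the lower of the two, by 2.0 kcal/mol.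

The difference, the 3-chlorophenyl member's reaction energy less the benzyl member's, is itself a reaction energy: that of a formal exchange, the 3-chlorophenyl member's reaction run forwards and the benzyl member's run backwards.

The shifts from the gas phase to the conductor-like model of toluene are +2.5 kcal/mol (the benzyl member) and +2.3 kcal/mol (the 3-chlorophenyl member); with its sign, the difference is -1.8 kcal/mol before and -2.0 kcal/mol after the change, 0.2 kcal/mol apart.

Within the class (115 counted pairs from 80 reactions), the median shift of a reaction energy is 3.0 kcal/mol in size, the median change of a difference 0.4 kcal/mol; eight in ten differences change by 0.6 kcal/mol or less; ranking is possible in the gas phase for 79 pairs: in the conductor-like model of toluene the ranking comes out the same in 72, opposite in none, too close to call in 7; that count includes this pair.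

If the pair is a new one of this class, take the difference in the conductor-like model of toluene to be its value in the gas phase: within 0.6 kcal/mol of that value eight times out of ten; of the 79 ranked pairs the ranking survives in 72; one reaction energy alone shifts by 3.0 kcal/mol in the median, at least double the 0.4 kcal/mol of a difference; agreement between the two settings is counted; the accuracy of the continuum model is a separate matter.

The rule, applied to this pair, misses by 0.2 kcal/mol, within the 0.6 kcal/mol allowed; in the gas phase as in the conductor-like model of toluene, the lower reaction energy belongs to the 3-chlorophenyl member.

How often such an estimate holds was counted on some computed cases of the class; for further cases it may hold less often.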